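`CCC[CH2:8][C:5]#[N:7]`

Two bonds carry this whole reaction: C8-N7 forms and C8-C5 breaks. The starting material is the nitrile `CCC[CH2:8][C:5]#[N:7]`, a straight butyl chain whose end methylene C8 holds the carbon of the cyano group, C5, which in turn is triply bonded to N7. The product is `CCC[CH2:8][N+:7]#[C-:5]`, the same chain now attached through nitrogen, with a formal positive charge on N7 and a formal negative charge on C5. Nothing else in the drawing is touched. The propyl remainder of the chain rides along, and the triple bond between C5 and N7 is drawn as a triple bond on both sides.

So the methylene carbon has to move from one end of the two-atom unit to the other. On the way C8, C5 and N7 make up a ring of three atoms, and that is the shape of the transition state in the calculation.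

A chemist who plans around such a step has a few plain questions. How high is the top of the path? Where on the path does that top lie? Where do the two changing bonds stand at that moment, in length and in bond order? And do the bond changes come in one go or in separate phases?

Some conventions are needed for reading the figures. For the energies, the level is B3LYP-D3(BJ)/def2-SVP in the gas phase and the energies are given in electronic energy, unless something else is named; a barrier is counted from the minimum at the reactant end of the path. For the bonding, by bond order is meant the Wiberg bond order in the IAO basis.

Start with the shape of the path as a whole: along the path the bonds change in one stage. That leaves a single top to find, and the transition state lies at 43% of the stretch of the path in which the bonds change. As for its character, judged by how far the bond changes have come, the transition state is central.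

Now look at the three-membered ring at that top, where C8 is held by both ends of the cyano unit at once. The calculation finds that at 43% of the stretch of the path in which the bonds change the electronic energy at B3LYP-D3(BJ)/def2-SVP in the gas phase is 63.6 kcal/mol above the minimum at the reactant end of the path, with C8-N7 at 1.86 Å (bond order 0.45), C8-C5 at 1.81 Å (0.54).

The height of this top is the number that matters for anyone who wants to use the step. The calculation gives a 63.6 kcal/mol barrier in electronic energy above the minimum at the reactant end of the path at B3LYP-D3(BJ)/def2-SVP in the gas phase. With single-point energies on the same geometries it gives a 58.4 kcal/mol barrier in electronic energy above the minimum at the reactant end of the path at ωB97M-V/def2-TZVP//B3LYP-D3(BJ)/def2-SVP in the gas phase.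

What remains is the product side of the path. There the thing to watch is the distance from C8 to its old partner C5, and the grip of N7 on the chain. Close to the end of the bond changes, the calculation finds that at 96% of the stretch of the path in which the bonds change the electronic energy at B3LYP-D3(BJ)/def2-SVP in the gas phase is 39.8 kcal/mol above the minimum at the reactant end of the path, with C8-N7 at 1.49 Å (bond order 0.92), C8-C5 at 2.27 Å (0.07).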